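In `C[C@H:3]1[CH2:1][NH:2][C@H:9]1C#N` the four ring atoms run C1, N2, C9, C3 and back to C1. C3 carries a methyl group and C9 carries a cyano group, while N2 bears one hydrogen and C1 is a methylene end. The step as drawn is `C[C@H:3]1[CH2:1][NH:2][C@H:9]1C#N>>C[CH:3]=[CH2:1].[H]/[N:2]=[CH:9]\C#N`. C3-C9 and C1-N2 lie opposite each other in the ring, and both break. C3-C1 and N2-C9 each rise to a double bond.

The forecaster reasoned that a cycloaddition run backwards would have no low-energy concerted route, and it expected one bond to stretch far ahead of the other. From the structures one would expect C3-C9 to break before C1-N2. The forecaster argued that this cleavage would put the developing character on C3, a secondary carbon with its methyl group, and on C9, where the cyano group and the ring nitrogen would stabilise it. Cleaving C1-N2 would instead leave that character on a primary methylene carbon and on a nitrogen with no conjugating neighbour, which should be much less favourable. The forecaster judged that a long C3-C9 distance with C1-N2 still intact would be a costly point, and it reasoned that the barrier would reflect that cost. The forecaster pictured a transition state with one bond essentially gone and the other scarcely begun, and it concluded that such a structure would be central, midway between reactant and product. It concluded that the path would run in two stages through a single transition state.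

Now to the path: what follows is electronic energy at B3LYP-D3(BJ)/def2-SVP in the gas phase wherever nothing else is named, with each barrier counted from the minimum at the reactant end of the path. By bond order is meant the Wiberg bond order in the IAO basis, by charge the IAO charge. The bonds to watch are C3-C9 and C1-N2. 7% into the stretch of the path in which the bonds change, the electronic energy at B3LYP-D3(BJ)/def2-SVP in the gas phase stands at 25.0 kcal/mol above the minimum at the reactant end of the path; C3-C9 is 1.76 Å long (bond order 0.88), C1-N2 is 1.70 Å long (0.95).

Where on the path does the transition state lie? The transition state comes at 74% of the stretch of the path in which the bonds change. The blind forecast that the transition state would be central does not hold: judged by how far the bond changes have come at the transition state, 64% on average (under 40% early, over 60% late), the transition state is late; the per cent of the stretch says where it lies on the way, which is another measure.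

How high does it stand? The calculation gives a barrier of 89.8 kcal/mol in electronic energy above the minimum at the reactant end of the path at ωB97M-V/def2-TZVP//B3LYP-D3(BJ)/def2-SVP in the gas phase. Beside it stands a barrier of 84.8 kcal/mol in electronic energy above the minimum at the reactant end of the path at B3LYP-D3(BJ)/def2-SVP in the gas phase. The blind forecast of 50.0 kcal/mol for the barrier in electronic energy above the minimum at the reactant end of the path at B3LYP-D3(BJ)/def2-SVP in the gas phase was 34.8 kcal/mol too low.

Do C3-C9 and C1-N2 change in one sweep or one after the other? C3-C9 reaches half of its change at 70% of the stretch of the path in which the bonds change, and C1-N2 reaches half of its change at 71% of that stretch. C3-C9 and C1-N2 are about equally far along at the transition state. As for the sequence, the blind forecast that C3-C9 would change before C1-N2 along the path stays open: the calculation does not settle it. The forecast that the path would run in two stages does not hold: the path runs in one stage.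

The next point to read is again the pair C3-C9 and C1-N2. 95% into the stretch of the path in which the bonds change, the electronic energy at B3LYP-D3(BJ)/def2-SVP in the gas phase stands at 68.6 kcal/mol above the minimum at the reactant end of the path; C3-C9 is 2.23 Å long (bond order 0.05), C1-N2 is 2.19 Å long (0.08). At 95% of that stretch the path is not yet at its end: the energy there lies 54.1 kcal/mol above the minimum at the product end of the path. The step has a reaction energy in electronic energy between the minima at the two ends of the path at B3LYP-D3(BJ)/def2-SVP in the gas phase that comes to 14.5 kcal/mol.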